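A: Start from `N[CH2:6][CH:3]=O`. The forecaster pictured the aldehyde hydrogen H3 and the alpha hydrogen H6 leaving at once and pairing up inside a ring of four reacting atoms.

B: What do the drawn structures fix before any reasoning starts?

A: The products are `N[CH:6]=[C:3]=O` and `[H][H]`. C6-H6 breaks, C3-H3 breaks, and H3-H6 forms. C6 carries the amino group, and C3 carries the oxygen.

B: And how did the argument toward a barrier go?

A: The forecaster reasoned that no lone pair starts the move and that no ionic intermediate could exist without a medium. It reasoned that the cost would come from breaking two carbon-hydrogen bonds while the new bond between the hydrogens is only partly made. The forecaster thought the developing double bond between the carbons could give back too little to help.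

B: Did the substituents count for anything?

A: The forecaster argued that the amino lone pair would conjugate with the growing unsaturation and should trim the barrier. It mistakenly thought the aldehyde hydrogen would be the easier one to remove, though in this molecule the alpha hydrogen is both more acidic and more weakly bound.

B: And the look of the saddle point?

A: The forecaster assumed a costly overall step and concluded that the transition state should come late. Both carbon-hydrogen bonds were expected to be stretched, and C3-H3 was expected to stay the shorter of them. The distance between the hydrogens should be close to that of the free molecule, though still longer.

B: Then geometry. Where does C3-H3 begin, and where is it at the top?

A: The optimised structures show C3-H3 measuring 1.12 Å at the reactant end of the path and then C3-H3 measuring 1.41 Å at the transition state. On that distance, the forecast of 1.45 Å for C3-H3 is 0.04 Å longer than the calculated value and counts as a hit.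

B: The pair of hydrogens next.

A: At the saddle point the calculation has H3-H6 measuring 1.06 Å, against H3-H6 measuring 0.76 Å at the product end of the path. The blind forecast of 1.02 Å for H3-H6 at the transition state is 0.04 Å shorter than the calculated value and counts as a hit.

B: And the alpha hydrogen?

A: That bond begins as C6-H6 measuring 1.11 Å at the reactant end of the path. In the comparison, C6-H6 at the transition state, 1.97 Å, is longer than C3-H3, 1.41 Å.

B: Lengths are one gauge. What do the bond orders say about how far each bond has come?

A: A convention before that: charges are IAO charges and bond orders are Wiberg bond orders in the IAO basis. By that gauge, C6-H6 stands at 90% of its change in bond order at the transition state, while C3-H3 stands at 53% of its change in bond order.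

B: And the new bond?

A: H3-H6 stands at 25% of its change in bond order. The carbon backbone appears as C6-C3 with a bond order of 1.33.

B: Is there a sequence along the path?

A: Along the path the bonds change in one stage. Within it, along the path C6-H6 changes before C3-H3, and along the path C6-H6 changes before H3-H6.

B: Give me the overall position, then.

A: The three forming and breaking bonds have made 56% of their change in bond order on average at the transition state. Regarding where the saddle point lies, the blind forecast that the transition state would be late does not hold: this is a central transition state.

B: Now the energies. Which convention applies?

A: For these, what follows is electronic energy at B3LYP-D3(BJ)/def2-SVP in the gas phase wherever nothing else is named, with each barrier counted from the minimum at the reactant end of the path. The two ends of the path are separated by a reaction energy of 37.1 kcal/mol in electronic energy between the minima at the two ends of the path at B3LYP-D3(BJ)/def2-SVP in the gas phase.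

B: How high is the top with the other functionals?

A: One single-point evaluation yields an 82.5 kcal/mol barrier in electronic energy above the minimum at the reactant end of the path at M06-2X/def2-TZVP//B3LYP-D3(BJ)/def2-SVP in the gas phase. The other yields an 82.3 kcal/mol barrier in electronic energy above the minimum at the reactant end of the path at ωB97M-V/def2-TZVP//B3LYP-D3(BJ)/def2-SVP in the gas phase.

B: And where the geometry itself was optimised?

A: There the molecule faces a 76.9 kcal/mol barrier in electronic energy above the minimum at the reactant end of the path at B3LYP-D3(BJ)/def2-SVP in the gas phase. For the height, the blind forecast of 83.0 kcal/mol for the barrier in electronic energy above the minimum at the reactant end of the path at B3LYP-D3(BJ)/def2-SVP in the gas phase lies 6.1 kcal/mol over the calculated value.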